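In `C/[CH:4]=[CH:9]/[CH2:2][SiH2:8]c1ccco1>>C[C@@H:4]([CH:9]=[CH2:2])[SiH2:8]c1ccco1`, Si8-C2 breaks and Si8-C4 forms. The step drawn here, read from left to right, is a 1,3-silyl shift of an allylsilane.

The reactant `C/[CH:4]=[CH:9]/[CH2:2][SiH2:8]c1ccco1` is a silane whose silicon atom, Si8, carries four substituents: two hydrogens, a furan ring joined through the ring carbon next to the oxygen, and the methylene carbon C2 of a butenyl chain. That chain runs from C2 to C9, continues across a double bond to C4, and ends in a methyl group on C4. The double bond between C9 and C4 is drawn trans, with C2 on C9 and the methyl group on C4 on opposite sides of it. C2 bears two hydrogens, while C9 and C4 bear one each. The reacting atoms are Si8, C2, C9 and C4, and the silicon atom takes its two hydrogens and its furan ring with it from one end of the three-carbon unit to the other. C2-C9 rises to a double bond and C9-C4 drops to a single bond. The furan ring and the methyl group keep all their bonds. New in the product `[CH2:2]=[CH:9][C@H:4](C)[SiH2:8]c1ccco1` is a terminal vinyl group made of C9 and C2, with C2 as its methylene end. C4 now bears silicon, the methyl group, one hydrogen and C9, and it is a stereocentre, drawn as a single enantiomer.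

The geometries come from B3LYP-D3(BJ)/def2-SVP; the barriers, electronic energies in the gas phase, count from the reactant at its lowest located minimum. +1.6 kcal/mol: by so much this step's barrier moves from M06-2X/def2-TZVP, 44.9 kcal/mol, to ωB97M-V/def2-TZVP, 46.5 kcal/mol. In its class, 138 steps computed alike, the same change comes to +1.5 kcal/mol in the median and to between +1.1 kcal/mol and +2.0 kcal/mol in eight of ten: this step lies inside that span. What to allow for on a next step of this class computed alike: 0.5 kcal/mol around the barrier at M06-2X/def2-TZVP with the class's median added, as in eight of ten or more of these steps. For this step too the sum came within the allowance: 46.4 kcal/mol, 0.1 kcal/mol from its barrier at ωB97M-V/def2-TZVP; without the median added the miss is 1.6 kcal/mol; this step is itself among the 138 steps counted.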